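`Fc1ccc([C:7]#[N+:6][O-:9])cc1.C[C:1]#[CH:8]>>C[c:1]1[c:7](-c2ccc(F)cc2)[n:6][o:9][cH:8]1`

`Fc1ccc([C:7]#[N+:6][O-:9])cc1.COC[C:1]#[CH:8]>>COC[c:1]1[c:7](-c2ccc(F)cc2)[n:6][o:9][cH:8]1`

Each of the two reactions drawn here, read from left to right, is a 1,3-dipolar cycloaddition of a nitrile oxide to an alkyne.

Both reactions start from one and the same nitrile oxide: a para-fluorophenyl ring sits on C7, C7 is joined to N6, and N6 is joined to O9. As drawn, C7-N6 is a triple bond, N6 carries the plus charge and O9 the minus charge. The partner in each case is a terminal alkyne: C8 is the end carbon and keeps its hydrogen, and C1 is the inner carbon of the triple bond. In both reactions two bonds form, C7-C1 and O9-C8, so the three atoms of the nitrile oxide and the two alkyne carbons close into one ring. No bond breaks in the drawing. The C1-C8 triple bond and the C7-N6 triple bond each end up as bonds of that ring.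

The one thing changed is the group on C1. The methyl member has a methyl group there, and its alkyne is propyne. The methoxymethyl member has a methoxymethyl group there: a methylene on C1, then an ether oxygen, then a methyl. Its alkyne is methyl propargyl ether. In each member the group sits directly on a reacting atom, one end of the new C7-C1 bond.

Both products are isoxazoles, with a ring of five atoms running O9, N6, C7, C1, C8. The fluorophenyl ring stays on C7, the varied group stays on C1, and C8 carries hydrogen.

The numbers compared are barriers at B3LYP-D3(BJ)/def2-SVP in the gas phase; the zero of both barriers is the separated molecules; one set of geometries, from B3LYP-D3(BJ)/def2-SVP, serves both kinds of energy, and the harmonic frequencies come from there too; a gap is called only where it is larger than 1.0 kcal/mol; to get the zero-point-corrected energy, the harmonic vibrations' zero-point energy is added to the electronic energy.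

In electronic energy the barrier is 13.0 kcal/mol for the methyl member and 9.7 kcal/mol for the methoxymethyl member; the gap is 3.3 kcal/mol, and the lower barrier is the methoxymethyl member's.

The methyl member comes to a barrier of 13.8 kcal/mol in the zero-point-corrected energy, the methoxymethyl member to one of 10.3 kcal/mol: the two lie 3.5 kcal/mol apart, and the methoxymethyl member has the lower barrier.

With the change of the kind of energy the methyl member's barrier moves by +0.8 kcal/mol and the methoxymethyl member's by +0.6 kcal/mol; the gap, the methoxymethyl member's barrier less the methyl member's, goes from -3.3 kcal/mol to -3.5 kcal/mol: a move of 0.2 kcal/mol.

Over 101 counted pairs, made of 82 reactions of this class, by size, the median move is 0.6 kcal/mol for a barrier and 0.2 kcal/mol for a gap, and eight gaps of ten move by 0.4 kcal/mol or less; counted over the 51 pairs whose gap is called in electronic energy: the same order in the zero-point-corrected energy in 49, the other order in none, too close to call in 2; this pair is one of those counted.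

If a further pair of this class is in question, carry the gap over from electronic energy to the zero-point-corrected energy unchanged and allow 0.4 kcal/mol, which covers eight cases of ten; the barriers themselves move at least twice as far: 0.6 kcal/mol in the median against 0.2 kcal/mol; none of these numbers says how accurate the harmonic treatment is.

Here the gap moves by 0.2 kcal/mol and so lies within the 0.4 kcal/mol that eight of ten keep; the methoxymethyl member has the lower barrier in electronic energy and in the zero-point-corrected energy alike: the order holds.

How often such an estimate holds was counted on some computed cases of the class; for further cases it may hold less often.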